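Let us start with what the forecaster can see: the two structures, the bonds that change, the level, the medium and the question asked. What it cannot see is any energy, any length or any charge from the calculation. So we put on the board exactly what it had to go on: `c1cnccc1-c1c(C)[nH]c2-c(n[c:1](n2)[O-:5])c1.c1(ccc(cc1)F)[CH2:2][Br:3]>>Fc1ccc([CH2:2][O:5][c:1]2nc3-c(cc(c([nH]3)C)-c3ccncc3)n2)cc1.[Br-:3]`

What happens here is a substitution of halide by an aryloxide.

Let us read the drawing. In the substrate, O5 bears the negative charge and is bonded to C1, which stands between two nitrogens in a five-membered ring. In the fluorobenzyl bromide, C2 is a methylene carbon joined to the fluorinated ring and to Br3. The new bond O5-C2 forms, and C2-Br3 breaks.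

Now we follow the forecaster's reasoning. The forecaster reasoned that O5 was no localised oxygen anion. It thought the charge would spread into the fused ring system and, mistakenly, the pyridyl ring, which sits on a carbon that the charge does not reach by ordinary resonance. That spreading, in the forecaster's view, should weaken the nucleophile and raise the barrier somewhat. The ring beside C2 should help on the other partner, and the forecaster judged bromide a very good leaving group. The forecaster assumed that the para fluorine would have little net effect. On that balance, the forecaster guessed a figure for the barrier. The forecaster expected an exothermic step, with a strong carbon-oxygen bond gained. It reasoned that the carbon-bromine bond would be clearly stretched at the transition state, and it thought the forming carbon-oxygen bond would remain long. The forecaster guessed a length for each.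

Now we turn to the calculation, and to the height of the climb.

Behind both geometries and energies stands the neural network potential OrbMol v2.

For the numbers on our board, the scale is gas-phase electronic energy, from the complex of both partners, save where noted. This step carries a 14.1 kcal/mol barrier. The blind guess of 11.0 kcal/mol for the barrier lay 3.1 kcal/mol too low. The barrier rests on one initial conformer.

Next come the bonds and the charges at the transition state. For these, GFN2-xTB gave both the charges and the Wiberg bond orders. On the charges, the substrate has given up charge at the transition state, and the fluorobenzyl bromide has taken up charge at the saddle point. We also mark O5-C2-Br3 at 167° in the transition structure on the board.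

Let us take the bond to bromine. We write down C2-Br3 measuring 1.98 Å at the path's start and, beside it, C2-Br3 measuring 2.45 Å in the transition structure. The guess of 2.37 Å for C2-Br3 turned out 0.08 Å too short. The same bond carries a bond order of 0.51 for C2-Br3.

We move over to the oxygen. The board gets a bond order of 0.28 for O5-C2, next to a bond order of 1.45 for C1-O5. For the distance we write down O5-C2 measuring 1.46 Å at the end of the path and, beside it, O5-C2 measuring 2.06 Å in the transition state. The forecast of 2.02 Å for O5-C2 came out 0.04 Å too short. The potential was trained to match ωB97M-V in def2-TZVPD.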